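In `CO[C:9]([O:6][C@H:3](C(F)F)[CH:1]=[CH2:2])=[CH2:7]>>CO[C:9](=[O:6])[CH2:7][CH2:2]/[CH:1]=[CH:3]\C(F)F`, C3 is a stereocentre bearing a hydrogen and a difluoromethyl group, and C9 bears a methoxy group. As drawn, from left to right, this step is a Claisen-type [3,3]-sigmatropic rearrangement of an allyl vinyl or allyl aryl ether, sulfide or amine. The reactant is an ether in which O6 joins C3 to C9. C3 is also bonded to C1, which is doubly bonded to the methylene end C2, and C9 is doubly bonded to a second methylene end, C7. The product is a methyl ester with an alkene in its chain: C9 is the carbonyl carbon, C7 and C2 are adjacent methylene carbons, and C1 and C3 are the alkene carbons, with C2 and the difluoromethyl group cis across that double bond. The C7-C2 bond forms between the two methylene ends, and the O6-C3 bond breaks. C9-O6 rises to a double bond, and C3-C1 rises to a double bond. C7-C9 drops to a single bond, and C1-C2 drops to a single bond. The stereocentre at C3 is absent from the product as drawn, C3 there being an alkene carbon with one hydrogen. At the saddle point the reacting atoms form a ring of six atoms, in a chair. Every barrier is taken from the reactant at its lowest located minimum; the barriers told here are electronic energies, all at B3LYP-D3(BJ)/def2-SVP; a solvent model enters by single points alone, on the geometries optimised in the gas phase. From the gas phase to a conductor-like polarizable continuum model of acetonitrile this step's barrier goes from 21.0 kcal/mol to 20.7 kcal/mol: a change of -0.3 kcal/mol. Looking at all 2,229 counted steps of this class, the shifts centre on a median of -1.2 kcal/mol, with eight of ten inside -2.1 kcal/mol to -0.2 kcal/mol; this step, itself counted, lies within that span. When a further step of the class is taken up, take 1.2 kcal/mol off the value in the gas phase, and the result estimates that step's barrier in the conductor-like model of acetonitrile, plus or minus 1.0 kcal/mol, the farthest that the span runs from its median; such a margin leaves the continuum model's own error aside; with 1.0 kcal/mol of margin on 1.2 kcal/mol, eight cases of ten share the sign of the shift, while its size runs from -2.1 kcal/mol to -0.2 kcal/mol. With this step's own numbers the rule reads 21.0 kcal/mol less 1.2 kcal/mol, or 19.8 kcal/mol, beside 20.7 kcal/mol computed in the conductor-like model of acetonitrile, a distance of 0.9 kcal/mol, inside the margin; with nothing taken off the gap would be 0.3 kcal/mol: on this step the rule does worse than leaving the barrier as it is.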